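The bonds that have to be made and broken carry their atom labels in the drawn reaction, `CN(C)C(=O)[C@:8]1(C)[CH2:3][O:9][C:4]1=O>>CN(C)C(=O)[C:8](C)=[C:4]=O.[CH2:3]=[O:9]`. As drawn, from left to right, this step is a [2+2] cycloreversion of a beta-lactone to a ketene and a carbonyl compound. The reactant, `CN(C)C(=O)[C@:8]1(C)[CH2:3][O:9][C:4]1=O`, holds a four-membered ring of C8, C3, O9 and C4. Going round it, C8 is joined to the methylene carbon C3, C3 to the ring oxygen O9, O9 to the carbonyl carbon C4, and C4 back to C8. C4 carries the exocyclic oxygen of the lactone carbonyl group. C8 is the quaternary centre of the ring and the one stereocentre of the drawn molecule: beyond its two ring bonds it bears a methyl group and the dimethylamide group. That group reaches C8 through its own carbonyl carbon, which takes no part in the bond changes, and its nitrogen bears two methyl groups. C3 bears two hydrogens, and O9 has no substituent beyond the ring. Two bonds break, C8-C3 and O9-C4, and they lie opposite each other in the ring. The other two ring bonds remain. C8-C4 rises to a double bond in the ketene `C[C:8](=[C:4]=O)C(=O)N(C)C`, where C8 keeps its methyl group and its dimethylamide group and C4 now bears two double bonds, one to C8 and one to its exocyclic oxygen. C3-O9 rises to a double bond in formaldehyde, `[CH2:3]=[O:9]`, where C3 keeps its two hydrogens. Barriers from the reactant at its lowest located minimum, in electronic energy, in the gas phase, on geometries optimised at B3LYP-D3(BJ)/def2-SVP. This step's barrier reads 57.9 kcal/mol at B3LYP-D3(BJ)/def2-SVP and 54.9 kcal/mol at B3LYP-D3(BJ)/def2-TZVP, a move by -3.0 kcal/mol. Among the 161 steps of its class computed alike the median move is -2.7 kcal/mol; between -3.6 kcal/mol and -2.3 kcal/mol lie eight of ten: this step lies inside that span. The barrier at B3LYP-D3(BJ)/def2-SVP with the class's median added came within 0.9 kcal/mol of the barrier at B3LYP-D3(BJ)/def2-TZVP in eight of ten or more of these steps: allow for as much on a next step of the class. For this step the sum is 55.2 kcal/mol and the barrier at B3LYP-D3(BJ)/def2-TZVP 54.9 kcal/mol: 0.3 kcal/mol apart, within the allowance. This step's barrier is better taken from ωB97M-V/def2-TZVP, which on the same geometries gives 62.8 kcal/mol.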